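`C[CH:1]=[N+:8]=[N-:6].COC(=O)C[C:5]#[C:2]C`

The group on C5 is the one position that varies in this series. Four groups are tried there: (methoxycarbonyl)methyl, oxazol-2-yl, 3-pyridyl and 2-pyridyl. Everything else is shared: C2 carries a methyl group, and the partner of the alkyne is the diazo compound `C[CH:1]=[N+:8]=[N-:6]`, whose carbon C1 bears a methyl group and a hydrogen.

What do the four members have in common as drawn? The (methoxycarbonyl)methyl member serves as the example: `C[CH:1]=[N+:8]=[N-:6].COC(=O)C[C:5]#[C:2]C>>COC(=O)C[C:5]1=[C:2](C)[N:6]=[N:8][C@H:1]1C`. Two bonds form, C1-C5 and N6-C2. The diazo partner adds across the triple bond with both of its ends: C1 goes to the carbon that bears the varied group, and the terminal nitrogen N6 goes to the carbon that bears the methyl group. C1-N8 drops to a single bond, and C5-C2 drops to a double bond. At the transition state of every member the reacting atoms C1, N8, N6, C2 and C5 form a ring of five atoms. Each drawn product is a five-membered ring with a double bond between N6 and N8 and another between C2 and C5, and C1 is its one saturated ring carbon.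

Where does the difference sit? The varied group is bonded straight to C5, itself a reacting atom. Three members reach C5 through a ring carbon: the alkynes `C[C:2]#[C:5]c1ncco1` (oxazol-2-yl), `C[C:2]#[C:5]c1cccnc1` (3-pyridyl) and `C[C:2]#[C:5]c1ccccn1` (2-pyridyl). In the oxazol-2-yl and 2-pyridyl members, the ring carbon on C5 is itself bonded to a ring nitrogen, and in the oxazol-2-yl ring that carbon also bears the ring oxygen. In the 3-pyridyl member another ring carbon stands between that carbon and the ring nitrogen. The (methoxycarbonyl)methyl member has no ring there: its alkyne `C[C:2]#[C:5]CC(=O)OC` reaches C5 through a methylene carbon, with the ester group on that methylene. Two questions stay open: how high is each barrier, and what else changes from member to member along with it?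

How high is the climb in each member? Here the level is ωB97M-V/def2-TZVP//B3LYP-D3(BJ)/def2-SVP in the gas phase, energies are told in electronic energy and a barrier is measured from the complex of the two partners, save where something else is named. In rising order of the barrier in electronic energy above the complex of the two partners at ωB97M-V/def2-TZVP//B3LYP-D3(BJ)/def2-SVP in the gas phase: the oxazol-2-yl member, 14.8 kcal/mol; the 2-pyridyl member, 17.5 kcal/mol; the 3-pyridyl member, 20.2 kcal/mol, and the (methoxycarbonyl)methyl member, 20.5 kcal/mol, about the same. Between them the four members cover a range of 5.7 kcal/mol between the lowest and the highest value of the barrier in electronic energy above the complex of the two partners at ωB97M-V/def2-TZVP//B3LYP-D3(BJ)/def2-SVP in the gas phase in the series.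

Where do the forming bonds stand at each saddle point? Start with N6-C2, one of the two bonds still to close. In rising order of the length of N6-C2 at the transition state: the 3-pyridyl member, 2.26 Å; the (methoxycarbonyl)methyl member, 2.35 Å, and the oxazol-2-yl member, 2.35 Å, and the 2-pyridyl member, 2.37 Å, about the same. For the other forming bond the optimised structures have a C1-C5 distance of 2.28 Å at the transition state of the oxazol-2-yl member and a C1-C5 distance of 2.27 Å at the transition state of the 2-pyridyl member. The remaining two have a C1-C5 distance of 2.27 Å at the transition state of the (methoxycarbonyl)methyl member and a C1-C5 distance of 2.28 Å at the transition state of the 3-pyridyl member.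

A second measure of the same two bonds is the bond order: the bond orders are of Wiberg's kind, in the IAO basis, at B3LYP-D3(BJ)/def2-SVP. How far have the forming bonds come in each member? On average the two forming bonds stand at 24% of their change in bond order at the transition state of the oxazol-2-yl member, and on average the two forming bonds stand at 24% of their change in bond order at the transition state of the 2-pyridyl member. For the remaining two, on average the two forming bonds stand at 25% of their change in bond order at the transition state of the (methoxycarbonyl)methyl member, and on average the two forming bonds stand at 26% of their change in bond order at the transition state of the 3-pyridyl member. The transition state is early in all four members.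

How evenly do the two forming bonds share that change? In rising order of the synchronicity at the transition state: the 2-pyridyl member, 0.85, and the (methoxycarbonyl)methyl member, 0.87, and the oxazol-2-yl member, 0.88, about the same; the 3-pyridyl member, 0.95.

Now the reaction energies. In rising order of the reaction energy in electronic energy between the minima at the two ends of the path at ωB97M-V/def2-TZVP//B3LYP-D3(BJ)/def2-SVP in the gas phase: the oxazol-2-yl member, -58.7 kcal/mol; the 2-pyridyl member, -56.0 kcal/mol, and the (methoxycarbonyl)methyl member, -55.4 kcal/mol, about the same; the 3-pyridyl member, -53.2 kcal/mol. Does the reaction energy go along with the barrier here?

Among the four members, in every pair that differs in both, the lower barrier in electronic energy above the complex of the two partners at ωB97M-V/def2-TZVP//B3LYP-D3(BJ)/def2-SVP in the gas phase goes with the lower reaction energy between the minima at the two ends of the path; in one further pair the barrier differs though the reaction energy does not.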